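The bonds to be made and broken can be read off the labelled reaction `CC(=O)c1ccc([C@H:8]2[CH:9]=[CH:4][CH2:7][N:5]=[N:6]2)cc1>>CC(=O)c1ccc(/[CH:8]=[CH:9]\[CH:4]=[CH2:7])cc1.[N:5]#[N:6]`. Two bonds break, C8-N6 and C7-N5, both of them carbon-nitrogen single bonds of a ring. No two atoms that stand apart in the reactant become newly joined. What is made are multiple bonds on links that already exist: C8-C9 rises to a double bond, C4-C7 rises to a double bond, and N5-N6 rises to a triple bond. In exchange, C9-C4 drops to a single bond.

The reactant `CC(=O)c1ccc([C@H:8]2[CH:9]=[CH:4][CH2:7][N:5]=[N:6]2)cc1` is a six-membered ring whose atoms run C8, C9, C4, C7, N5, N6 and back to C8. As drawn, C9 and C4 share one double bond, N5 and N6 share the other, and C7 is a methylene carbon. C8 carries one hydrogen and a benzene ring with an acetyl group in the para position. That acetyl group stands outside the labelled atoms, and none of its bonds changes.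

Electron-pair bookkeeping between the drawn structures closes on itself: the pair of C8-N6 ends in C8-C9, the pi pair of C9-C4 ends in C4-C7, and the pair of C7-N5 ends in N5-N6. No hydrogen changes its carbon: C8, C9 and C4 keep one each, and C7 keeps two. No atom bears a formal charge on either side.

One molecule thus gives two, the diene `[CH2:7]=[CH:4]/[CH:9]=[CH:8]\c1ccc(C(C)=O)cc1` and dinitrogen `N#N`. The stereocentre at C8 is lost, and the drawn diene has the benzene ring and C4 cis across C8-C9. The question left is how high the saddle point of this ring opening stands.

Each number in a solvent rests on single points at the gas-phase geometries, in electronic energy at B3LYP-D3(BJ)/def2-SVP, and is set against the gas phase; the barrier is counted from the minimum at the reactant end of the path; up to 0.5 kcal/mol counts as about the same. The calculation gives this ring opening a barrier of 8.3 kcal/mol in the gas phase. The conductor-like model raises the barrier by 2.1 kcal/mol in acetonitrile and raises it by 1.1 kcal/mol in toluene. SMD raises the barrier by 2.7 kcal/mol in acetonitrile and raises it by 1.4 kcal/mol in toluene. The two continuum models part most for acetonitrile: SMD gives a barrier 0.6 kcal/mol higher than the conductor-like model. The charges are IAO charges. The labelled atoms are the ring atoms of the reactant as drawn, C8, C9, C4, C7, N5 and N6; at them C8-N6 and C7-N5 break, C8-C9 and C4-C7 rise to double bonds, N5-N6 rises to a triple bond and C9-C4 drops to a single bond. Signs aside, the labelled atoms bear about as much charge at the transition state as at the reactant end of the path. Of every 100 steps computed alike whose labelled atoms bear about as much charge, signs aside, at the transition state, acetonitrile in the conductor-like model lowers the barrier in 51, leaves it about the same in 33 and raises it in 16: this step is one of the 16 with the higher barrier; in SMD acetonitrile raises this step's barrier.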